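`c1ccc(O[C@@H:3]2[CH:5]=[CH:4][CH2:6]2)cc1>>c1ccc(O/[CH:3]=[CH:5]/[CH:4]=[CH2:6])cc1`

`c1ccc(C[C@H:3]2[CH:5]=[CH:4][CH2:6]2)cc1>>c1ccc(C/[CH:3]=[CH:5]/[CH:4]=[CH2:6])cc1`

As drawn, from left to right, either reaction is an electrocyclic ring opening of a cyclobutene.

One change separates the two structures: the atom linking the phenyl ring to C3 is an oxygen in the phenoxy member and a methylene carbon in the benzyl member. Everything else in the drawings is shared. Each reactant is a cyclobutene, a four-membered carbon ring with one double bond. Going round the ring: C3, C5, C4, C6, back to C3. C5-C4 is the ring double bond, C6 is a ring methylene, and C3 carries one hydrogen plus the group. The reacting atoms are C3, C5, C4 and C6 in both members. C3-C6, the ring bond opposite the double bond, breaks. Nothing joins atoms that were unbonded. C3-C5 rises to a double bond. C4-C6 rises to a double bond. C5-C4 drops to a single bond. The varied group sits directly on C3, an atom that loses a bond, and its phenyl ring hangs off the linking atom. Products: open-chain dienes with the chain C3, C5, C4, C6. C6 is now a terminal methylene, and the group stands at the other end, on C3, drawn trans to C4 across C3-C5. The phenoxy member gives the diene with an oxygen-linked phenyl ring on C3, the benzyl member the diene with a methylene-linked one.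

Gaps of 1.0 kcal/mol or less are left uncalled; both kinds of energy rest on the geometries computed at B3LYP-D3(BJ)/def2-SVP, and the harmonic frequencies are computed there too; both members' barriers are counted from the reactant at its lowest located minimum; every barrier below is computed at B3LYP-D3(BJ)/def2-SVP in the gas phase; 298.15 K and 1 atm, ideal gas, are the conditions of the free energies.

In electronic energy the barrier is 27.0 kcal/mol for the phenoxy member and 33.4 kcal/mol for the benzyl member; the phenoxy member's is the lower by 6.4 kcal/mol.

In free energy one finds a barrier of 25.4 kcal/mol for the phenoxy member and of 31.1 kcal/mol for the benzyl member, a gap of 5.7 kcal/mol with the phenoxy member as the lower.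

The phenoxy member's barrier moves by -1.6 kcal/mol from electronic energy to free energy, the benzyl member's by -2.3 kcal/mol; taken as the benzyl member's barrier less the phenoxy member's, the gap is +6.4 kcal/mol in electronic energy and +5.7 kcal/mol in free energy, a move of 0.7 kcal/mol.

With 177 pairs of 120 reactions of this class counted, a barrier's move has a median size of 1.7 kcal/mol, a gap's move one of 0.4 kcal/mol, and eight of ten gaps move by no more than 0.7 kcal/mol; of the 110 pairs whose gap is called in electronic energy, the order is kept in free energy by 100, turned round by none and too close to call for 10; this pair is one of those counted.

If a further pair of this class is in question, what the gap is in electronic energy serves as the estimate in free energy, and 0.7 kcal/mol is what eight of ten keep within; a barrier by itself moves by 1.7 kcal/mol in the median, at least twice as far as a gap (0.4 kcal/mol); the 0.7 kcal/mol comes from the spread of the gaps' moves and holds nothing of the error of the harmonic treatment.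

With 0.7 kcal/mol, the move of this pair's gap lies within the 0.7 kcal/mol that eight of ten keep; the order of the two holds, with the phenoxy member the lower in electronic energy as in free energy.

How often such an estimate holds was counted on some computed cases of the class; for further cases it may hold less often.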